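Let us start with what you can read off the drawing. Here is the step as drawn: `Cl[C:6]#[N+:8][N-:4]c1ccccc1.NC(=O)[CH:2]=[CH2:3]>>NC(=O)[C@@H:2]1[N:4](c2ccccc2)[N:8]=[C:6](Cl)[CH2:3]1`. Take the left-hand molecule atom by atom. C6 carries a chlorine atom and a triple bond to N8. N8 bears the formal plus charge and is joined to N4. N4 bears the formal minus charge and carries a phenyl group. So the chain C6, N8, N4 has a chlorine atom at one end and a phenyl group at the other. Now the right-hand molecule. C2 and C3 share the double bond. C2 carries the amide group and one hydrogen, and C3 is a methylene end with two hydrogens.

The step drawn here, read from left to right, is a 1,3-dipolar cycloaddition of a nitrile imine to an alkene.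

Read the labels across the arrow, and you see two bonds form: C6-C3 and N4-C2. C3-C2 drops to a single bond, and C6-N8 drops from a triple to a double bond. The chlorine atom stays on C6, the phenyl group stays on N4, and the amide group stays on C2. The drawn product has a five-membered ring and carries no formal charges. Count round that ring and you meet C2, N4, N8, C6 and C3, in that order. N8 stands between N4 and C6 there, just as it does in the left-hand molecule.

You need two conventions for the numbers that come next. Barriers are counted from the complex of the two partners; unless something else is named they are given in electronic energy, in the gas phase, at B3LYP-D3(BJ)/def2-SVP. On the bonds, the bond orders are of Wiberg's kind, in the IAO basis.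

Keep your eye on two pairs of atoms, C6 with C3 and N4 with C2. 25% into the stretch of the path in which the bonds change, the electronic energy at B3LYP-D3(BJ)/def2-SVP in the gas phase stands at 2.8 kcal/mol above the complex of the two partners; C6-C3 is 2.57 Å long (bond order 0.13), N4-C2 is 2.60 Å long (0.09).

Where does the transition state lie? The transition state lies at 33% of the stretch of the path in which the bonds change.

How high is the barrier? The calculation gives a barrier of 3.0 kcal/mol in electronic energy above the complex of the two partners at B3LYP-D3(BJ)/def2-SVP in the gas phase. Beside it stands a barrier of 5.8 kcal/mol in electronic energy above the complex of the two partners at ωB97M-V/def2-TZVP//B3LYP-D3(BJ)/def2-SVP in the gas phase.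

How far have the two forming bonds come at the transition state? The two forming bonds have made 16% of their change in bond order at the transition state, on average: by that measure (under 40% early, over 60% late) it is early; where it lies on the way, in per cent of the stretch, is another measure. The path runs in two stages through a single transition state, with no minimum between them.

Now look again at C6-C3 and N4-C2. 97% into the stretch of the path in which the bonds change, the electronic energy at B3LYP-D3(BJ)/def2-SVP in the gas phase stands at 46.4 kcal/mol below the complex of the two partners; C6-C3 is 1.55 Å long (bond order 0.98), N4-C2 is 1.67 Å long (0.85).

At 97% of that stretch the path is not yet at its end: the energy there lies 18.3 kcal/mol above the minimum at the product end of the path. The step has a reaction energy of -64.7 kcal/mol in electronic energy between the minima at the two ends of the path at B3LYP-D3(BJ)/def2-SVP in the gas phase.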